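State how the bonds change along the path of the reaction `COC(=O)C[N:7](C)C.CC(=O)[CH2:2][Br:4]>>COC(=O)C[N+:7](C)(C)[CH2:2]C(C)=O.[Br-:4]`, and say where its transition state lies.

On the left, N7 carries two methyl groups and a methylene group, and that methylene group joins N7 to the carbonyl carbon of a methyl ester. N7 has three carbon neighbours and is drawn neutral. In the other molecule, C2 is a methylene carbon with two neighbours besides its hydrogens: Br4 on one side and the carbonyl carbon of a ketone on the other. That carbonyl carbon also bears a methyl group, so the ketone group stands right next to the reacting carbon, while the ester group stands one carbon away from N7. Br4 is bonded to nothing but C2. On the right, N7 has four carbon neighbours and bears a plus sign, C2 is bonded to N7 and to the carbonyl carbon, and Br4 stands alone as bromide with a minus sign. The two methyl groups on N7 and the methyl ester appear unchanged on the right, and so does the methyl group of the ketone. Two bonds change: N7-C2 forms and C2-Br4 breaks. Every other bond is drawn the same on both sides, and C2 is the atom that the two changing bonds share.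

The step drawn here, read from left to right, is a Menshutkin reaction (an amine with an alkyl halide).

Now to the path itself. What follows is electronic energy at B3LYP-D3(BJ)/ma-def2-SVP (with p functions on hydrogen) in a conductor-like polarizable continuum model of acetonitrile wherever nothing else is named, with each barrier counted from the complex of the two partners; the geometries were optimised in that medium too. Charges are IAO charges and bond orders are Wiberg bond orders in the IAO basis.

The three atoms to watch are N7, C2 and Br4. 1% into the stretch of the path in which the bonds change, the electronic energy at B3LYP-D3(BJ)/ma-def2-SVP (with p functions on hydrogen) in a conductor-like polarizable continuum model of acetonitrile stands at 3.2 kcal/mol above the complex of the two partners; N7-C2 is 2.66 Å long (bond order 0.05), C2-Br4 is 2.03 Å long (0.88).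

Where does the transition state lie? The transition state comes at 42% of the stretch of the path in which the bonds change. Judged by how far the bond changes have come, the transition state is central.

What do N7-C2 and C2-Br4 look like at that point? 42% into the stretch of the path in which the bonds change, the electronic energy at B3LYP-D3(BJ)/ma-def2-SVP (with p functions on hydrogen) in a conductor-like polarizable continuum model of acetonitrile stands at 9.4 kcal/mol above the complex of the two partners; N7-C2 is 2.23 Å long (bond order 0.31), C2-Br4 is 2.42 Å long (0.50).

How high is the barrier? The calculation finds a 9.4 kcal/mol barrier in electronic energy above the complex of the two partners at B3LYP-D3(BJ)/ma-def2-SVP (with p functions on hydrogen) in a conductor-like polarizable continuum model of acetonitrile. Beside it stands a 15.0 kcal/mol barrier in electronic energy above the complex of the two partners at ωB97M-V/def2-TZVP//B3LYP-D3(BJ)/ma-def2-SVP (with p functions on hydrogen) in a conductor-like polarizable continuum model of acetonitrile. The path has a single stage.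

The atoms to look at now are again N7, C2 and Br4, this time on the other side of the transition state. 96% into the stretch of the path in which the bonds change, the electronic energy at B3LYP-D3(BJ)/ma-def2-SVP (with p functions on hydrogen) in a conductor-like polarizable continuum model of acetonitrile stands at 9.3 kcal/mol below the complex of the two partners; N7-C2 is 1.63 Å long (bond order 0.85), C2-Br4 is 2.91 Å long (0.05). At 96% of that stretch the path is not yet at its end: the energy there lies 11.3 kcal/mol above the minimum at the product end of the path. The calculation gives a reaction energy in electronic energy between the minima at the two ends of the path at B3LYP-D3(BJ)/ma-def2-SVP (with p functions on hydrogen) in a conductor-like polarizable continuum model of acetonitrile that comes to -20.6 kcal/mol.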